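The drawn structures are `c1(c2c([nH]c1-c1sccc1)cccc2)/[CH:9]=[CH:1]/C(OC)=O.[cH:3]1[cH:8]o[cH:6][cH:4]1>>c12ccccc1[nH]c(-c1sccc1)c2[C@H:9]1[C@H:6]2O[C@@H:8]([C@@H:1]1C(=O)OC)[CH:3]=[CH:4]2`. In the substrate, a double bond joins C1 and C9. C1 carries the ester group and C9 carries an indole ring through that ring's carbon three. The neighbouring indole carbon, next to the ring nitrogen, bears a thiophene ring. The furan is a five-membered ring with one oxygen atom. Its carbons run C6, C4, C3, C8, with C6 and C8 bonded to the oxygen. In the product, C9-C6 and C1-C8 are new bonds, so the oxygen bridges C6 and C8. C1-C9 drops to a single bond, C6-C4 and C3-C8 drop to single bonds, and C4-C3 becomes a double bond. This is a Diels-Alder reaction.

The forecaster saw the structures, the bonds that change, the method and what was asked, but no number. The forecaster reasoned that the reaction would sacrifice the stabilisation of the furan ring. It thought the ester group would activate the alkene only moderately. The forecaster argued that the indole group at C9 would work against this activation. Its donation into the ester group would be lost as the alkene pyramidalised. The thiophene ring beside the indole attachment should force some twisting. These effects should raise the barrier above that of a plain acrylate with the furan. Attraction between the two molecules should offset part of that rise.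

For the geometry, the forecaster expected both forming bonds to lie a little above the length of an ordinary bond. It reasoned that the ester group would make C9 the electrophilic end of the alkene, so that bonding between C6 and C9 should be favoured. The forecaster judged that the substitution at C9 would temper this preference. It thought that the indole group could stabilise developing charge at C9, which would favour bonding at C1. The forecaster concluded that C9-C6 should be slightly shorter than C1-C8.

Two questions remain: how high the barrier stands, and how long the forming bonds are at the transition state. OrbMol v2 (a neural network potential) yielded both geometries and energies. The potential aims to copy ωB97M-V with def2-TZVPD. Energies and geometries both carry a correction from a small network trained on like steps at the potential's target DFT level. Barriers count from the isolated molecules, as gas-phase electronic energy. For the climb from the two reactants, the computation yields an activation barrier of 22.0 kcal/mol. The blind forecast of 23.0 kcal/mol for the barrier ended up 1.0 kcal/mol too high. The step as a whole has a reaction energy of -10.1 kcal/mol between the separated, relaxed molecules of the two sides. One starting conformer lies behind the barrier.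

Next come the bonds themselves. Bond orders (Wiberg) and charges come from GFN2-xTB. The two new bonds show a bond order of 0.40 for C9-C6 at the saddle and a bond order of 0.33 for C1-C8. Between the two alkene carbons the computed structure has a bond order of 1.37 for C1-C9. Within the furan ring stand a bond order of 1.30 for C6-C4, a bond order of 1.55 for C4-C3 and a bond order of 1.31 for C3-C8.

The lengths complete the picture. The product has C9-C6 measuring 1.57 Å in the path's last minimum and C1-C8 at 1.56 Å at the path's end. Against these values stands C9-C6 at 2.04 Å at the saddle. The forecast of 2.15 Å for C9-C6 turned out 0.11 Å too long. The other new bond comes with C1-C8 measuring 2.17 Å at the transition state. The guess of 2.25 Å for C1-C8 was 0.08 Å too long. The carbonyl group on the alkene lies under the diene (endo), and the other approach is not told here.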